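Which bonds have to be made and broken between the labelled atoms when `CCOC(=O)[C:9]1=[CH:11][C@H:3]2[CH2:5][CH2:8][C@@H:7]1[C:4](C#N)=[C:2]2C#N>>CCOC(=O)[c:9]1[cH:11][cH:3][c:2](C#N)[c:4](C#N)[cH:7]1.[CH2:5]=[CH2:8]` runs from left to right?

The bonds that have to break are C3-C5 and C7-C8. As drawn, from left to right, this step is a retro-Diels-Alder loss of an alkene from a bicyclooctadiene to an arene.

Take the reactant, `CCOC(=O)[C:9]1=[CH:11][C@H:3]2[CH2:5][CH2:8][C@@H:7]1[C:4](C#N)=[C:2]2C#N`, piece by piece. C3 and C7 are its two bridgeheads, each bearing one hydrogen, and three bridges of two atoms run between them. Any two of these bridges, with C3 and C7, make a six-membered ring. One bridge is the saturated pair C5 and C8, two methylene carbons joined to each other. The second is C9 and C11, drawn with a double bond: C9 carries the ethyl ester group and C11 carries one hydrogen. The third is C2 and C4, also drawn with a double bond, and each of these two carbons carries a cyano group. C3 is bonded to C5, C11 and C2, while C7 is bonded to C8, C9 and C4.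

As for bonds to be made, no pair of atoms that is unbonded in the reactant becomes bonded, and no bond within the ester group or the cyano groups changes. The work lies in the bond orders. With C3-C5 and C7-C8 broken, C5 and C8 leave as ethene, `[CH2:5]=[CH2:8]`, and C8-C5 rises to a double bond. C3, C11, C9, C7, C4 and C2 make up the new benzene ring of `CCOC(=O)[c:9]1[cH:11][cH:3][c:2](C#N)[c:4](C#N)[cH:7]1`. C3-C11, C3-C2, C9-C7 and C7-C4, drawn single in the reactant, gain double-bond character, and C11-C9 and C4-C2, drawn double in the reactant, are now ring bonds of the arene. On that ring, C3, C7 and C11 each bear one hydrogen, C9 bears the ester group, and C2 and C4 bear the two cyano groups on neighbouring carbons.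

Gas phase, electronic energies, barriers from the reactant at its lowest located minimum; the geometries come from B3LYP-D3(BJ)/def2-SVP. At B3LYP-D3(BJ)/def2-SVP this step's barrier is 30.5 kcal/mol, at ωB97M-V/def2-TZVP 36.6 kcal/mol: a move by +6.1 kcal/mol. Of its class 78 steps are computed alike: for them that move has a median of +6.8 kcal/mol, and eight of ten lie between +6.0 kcal/mol and +8.0 kcal/mol: this step lies inside that span. A next step of this class computed alike: its barrier at B3LYP-D3(BJ)/def2-SVP plus the class's median, give or take 1.2 kcal/mol, is what to expect at ωB97M-V/def2-TZVP: it held in eight of ten or more of these steps. Tried on this step: 37.3 kcal/mol expected, 36.6 kcal/mol found at ωB97M-V/def2-TZVP: off by 0.7 kcal/mol, inside the allowance.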